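What exactly is "the barrier" of this step, if one saddle point can be quoted with several numbers?

Let us start with the bonds in the reaction as drawn, `N#C[C:9]([CH:3]=[CH2:8])=[CH2:2].C[C:7](C1CC1)=[S:1]>>C[C@:7]1(C2CC2)[CH2:8][CH:3]=[C:9](C#N)[CH2:2][S:1]1`. Two bonds form, C8-C7 and C2-S1. C7-S1 drops to a single bond, C8-C3 drops to a single bond, C9-C2 drops to a single bond, and C3-C9 rises to a double bond. C7 carries the methyl and cyclopropyl groups, C9 keeps the cyano group, and the product has a ring of six atoms that holds S1. As drawn, from left to right, this step is a hetero-Diels-Alder reaction of a diene with a thiocarbonyl compound.

The transition state is endo, with the cyclopropyl group as the reference group, and its reacting atoms form a ring of six atoms. Now the questions. Where does the count begin? What happens to the number when the method changes and the structures stay? And what does the surrounding medium do to it?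

We need a convention before any energy. The level is ωB97M-V/def2-TZVP//B3LYP-D3(BJ)/def2-SVP in the gas phase, the energies are given in electronic energy and a barrier is counted from the separated molecules, unless something else is named. On that footing the calculation arrives at a barrier of 14.5 kcal/mol above the separated molecules, in electronic energy at ωB97M-V/def2-TZVP//B3LYP-D3(BJ)/def2-SVP in the gas phase.

That is one zero. The two partners can also settle into a complex, which is a minimum of its own at the reactant end of the path. Starting there, the same saddle point carries a barrier of 17.8 kcal/mol above the complex of the two partners, in electronic energy at ωB97M-V/def2-TZVP//B3LYP-D3(BJ)/def2-SVP in the gas phase. A gap between the two zeros exists at the level of the geometries as well. Counted from the complex of the two partners the barrier in electronic energy at B3LYP-D3(BJ)/def2-SVP in the gas phase is 4.8 kcal/mol higher than counted from the separated molecules. Keep basis-set superposition in mind: with a double-zeta basis, partners that sit close use each other's basis functions, so the complex and the saddle point both come out a few kcal/mol too low relative to the separated molecules.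

Now leave the structures untouched and ask how much the number depends on the method. With the saddle point and the minima on both sides kept as optimised at B3LYP-D3(BJ)/def2-SVP, the barrier in electronic energy above the separated molecules in the gas phase comes to 7.9 kcal/mol at B3LYP-D3(BJ)/def2-SVP, 12.0 kcal/mol at M06-2X/6-311+G(d,p), 12.9 kcal/mol at ωB97X-D/def2-SVP and 14.5 kcal/mol at ωB97M-V/def2-TZVP. Two of these entries are worth reading as shifts against the level of the geometries. Set against B3LYP-D3(BJ)/def2-SVP, M06-2X/6-311+G(d,p)//B3LYP-D3(BJ)/def2-SVP raises the barrier, counted from the separated molecules, by 4.1 kcal/mol; both barriers are in electronic energy in the gas phase. In the same way, set against B3LYP-D3(BJ)/def2-SVP, ωB97X-D/def2-SVP//B3LYP-D3(BJ)/def2-SVP raises the barrier, counted from the separated molecules, by 5.0 kcal/mol; both barriers are in electronic energy in the gas phase.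

Last comes the surrounding medium, with two solvents and two models for each. At B3LYP-D3(BJ)/def2-SVP, in electronic energy, a conductor-like polarizable continuum model of toluene in place of the gas phase moves the barrier, counted from the separated molecules, by 0.3 kcal/mol: the two values count as about the same. With the other model of that solvent, at B3LYP-D3(BJ)/def2-SVP, in electronic energy, the SMD (solvation model based on density) continuum model of toluene in place of the gas phase moves the barrier, counted from the separated molecules, by 1.0 kcal/mol: the two values count as about the same. The second solvent comes next, and at B3LYP-D3(BJ)/def2-SVP, in electronic energy, a conductor-like polarizable continuum model of acetonitrile in place of the gas phase moves the barrier, counted from the separated molecules, by 0.6 kcal/mol: the two values count as about the same. Its other model closes the series, and at B3LYP-D3(BJ)/def2-SVP, in electronic energy, the SMD (solvation model based on density) continuum model of acetonitrile in place of the gas phase moves the barrier, counted from the separated molecules, by 0.5 kcal/mol: the two values count as about the same.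

Where does the step lead, once the ring of `C[C@]1(C2CC2)CC=C(C#N)CS1` has closed? The step has a reaction energy of -31.5 kcal/mol between the minima at the two ends of the path, in electronic energy at ωB97M-V/def2-TZVP//B3LYP-D3(BJ)/def2-SVP in the gas phase. It also has a reaction energy of -28.2 kcal/mol between the minima at the two ends of the path, in electronic energy at B3LYP-D3(BJ)/def2-SVP in the gas phase.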